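At the reactant end of the path there are two separate molecules, and the labels in this scheme mark the atoms that take part: `N#CC1(C#N)C[C:8](=[O+:7][O-:3])C1.N#CCC[NH2:4]>>N#CCC[NH:4][C:8]1([O:7][OH:3])CC(C#N)(C#N)C1`.

As drawn, from left to right, this step is an addition of an N-H bond across a carbonyl oxide.

The left-hand molecule is a ring of four carbons. One ring carbon, C8, is double-bonded to O7, which carries a formal positive charge, and O7 is bonded to O3, which carries a formal negative charge. The ring carbon opposite C8 holds two cyano groups. The other molecule is a primary amine: N4 stands at one end of a chain of two methylene groups, a cyano group stands at the other end, and H4 is one of the two hydrogens on N4.

Now compare the two sides of the drawing. C8-N4 forms, O3-H4 forms, and N4-H4 breaks. The charges are IAO charges and the bond orders are of Wiberg's kind, in the IAO basis. C8-O7 drops to a single bond. On the right, C8 has four single bonds, to N4, to O7 and to its two ring neighbours, and the chain of C8, O7 and O3 ends in H4. The ring and the cyano groups are drawn alike on both sides.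

To follow this along the path we need a common footing for the energies: unless something else is named, an energy here is an electronic energy at B3LYP-D3(BJ)/def2-SVP in the gas phase and a barrier is counted from the complex of the two partners. The atoms to watch are C8, N4, O3 and H4. In the calculation, 1% of the way along the stretch of the path in which the bonds change, the electronic energy at B3LYP-D3(BJ)/def2-SVP in the gas phase lies 1.5 kcal/mol above the complex of the two partners; C8-N4 measures 2.41 Å (bond order 0.14), O3-H4 measures 2.07 Å (0.05), N4-H4 measures 1.03 Å (0.86).

Where does the transition state lie? The transition state comes at 26% of the stretch of the path in which the bonds change.

How high is the climb to it? The calculation gives a barrier of 2.2 kcal/mol above the complex of the two partners, in electronic energy at B3LYP-D3(BJ)/def2-SVP in the gas phase. Beside it stands a barrier of 2.9 kcal/mol above the complex of the two partners, in electronic energy at ωB97M-V/def2-TZVP//B3LYP-D3(BJ)/def2-SVP in the gas phase.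

How far have the three bonds come at that saddle point? At the transition state the three forming and breaking bonds stand, on average, at 15% of their change in bond order; under 40% counts as early and over 60% as late, so it is early; the per cent of the stretch measures something else, the place on the way.

Which has come further there, C8-N4 or N4-H4? C8-N4 is further along than N4-H4 at the transition state.

And how do the two bonds to H4 compare there? At the transition state, N4-H4 and O3-H4 are about equally far along.

Do the bonds change together or one after the other? Along the path N4-H4 lags behind C8-N4, and along the path O3-H4 and N4-H4 change together. For the places on the way, C8-N4 reaches half of its change at 48% of the stretch of the path in which the bonds change, and N4-H4 reaches half of its change at 71% of that stretch. As for the overall shape, along the path the bonds change in one stage.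

Look once more at C8-N4, O3-H4 and N4-H4, close to the end of the stretch. On the computed path, 99% of the way along the stretch of the path in which the bonds change, the electronic energy at B3LYP-D3(BJ)/def2-SVP in the gas phase lies 30.8 kcal/mol below the complex of the two partners; C8-N4 measures 1.47 Å (bond order 0.99), O3-H4 measures 0.99 Å (0.75), N4-H4 measures 1.78 Å (0.12).

The path goes on beyond the point at 99% of that stretch: the energy there is still 5.6 kcal/mol above the minimum at the product end of the path. The step as a whole has a -36.4 kcal/mol reaction energy between the minima at the two ends of the path, in electronic energy at B3LYP-D3(BJ)/def2-SVP in the gas phase.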